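Bonds made and broken in `c1c(N(CC(C)(C)C)[C:8]([O:2][C:9]([CH3:1])(C)C)=[O:3])ncnc1N1CCN(C)CCC1>>c1nc(cc(n1)N(CC(C)(C)C)[C:8](=[O:2])[OH:3])N1CCN(CCC1)C.C[C:9](C)=[CH2:1]`: O3-H1 forms, O2-C9 breaks, C1-H1 breaks. As drawn, the step is a loss of isobutene from a tert-butyl carbamate. H1 sits on C1 in the reactant and on O3 in the product. C1 is a methyl carbon on C9, and O3 is the carbonyl oxygen on C8. In the drawing, C8-O3 becomes a single bond, C8-O2 rises to a double bond and C9-C1 becomes a double bond.

Neighbours next. C9 carries two further methyl groups besides C1 and O2. C8 carries, besides its two oxygens, a nitrogen that also bears a neopentyl group and a six-membered ring with two ring nitrogens. That ring in turn carries a seven-membered ring with two nitrogens, one of them bearing a methyl group.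

A definition for these notes: Wiberg bond orders were taken from GFN2-xTB.

Open questions. How far has H1 got from C1 towards O3 in the transition state? Has O2-C9 stretched more than C1-H1? What do the two new double bonds look like there? How high is the barrier, and where does the step finish?

For scale, the reactant shows O2-C9 at 1.46 Å at the reactant end of the path and a C1-H1 distance of 1.09 Å at the reactant end. The three drawn bonds have lengths of 1.38 Å for O3-H1 and 2.15 Å for O2-C9 and 1.26 Å for C1-H1 in the transition state. The new bond, for comparison, shows O3-H1 at 0.98 Å at the path's end.

Now the bond orders of those same three bonds. The saddle point carries a bond order of 0.29 for O3-H1 at the saddle point, a bond order of 0.23 for O2-C9 and a bond order of 0.53 for C1-H1. And the three bonds between single and double? Here the computed structure has a bond order of 1.35 for C8-O3, a bond order of 1.42 for C8-O2 and a bond order of 1.36 for C9-C1.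

Energies now: gas-phase free energy (low modes treated after Grimme, 1 atm and 298 K) is meant, measured from the minimum at the start of the path. Behind both geometries and energies stands the neural network potential OrbMol v2. The potential imitates ωB97M-V in def2-TZVPD. Every electronic energy carries a correction from a small network taught on like steps at the potential's target DFT level. In the calculation the step comes with an activation barrier of 36.4 kcal/mol. And where does it finish? The computed answer is a 7.6 kcal/mol reaction energy between the two end minima, with the products still together as one complex. The barrier comes from one initial conformer. The correction enters the electronic energy only, and the thermal terms are the potential's own.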